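I start from the drawn reaction: `Cc1nc(C)c(nc1C)COc1ccc(C[CH:3]=[CH2:8])cc1OC.[O-:1][N+:4]#[C:6]c1ccc(cc1)F>>c1(F)ccc([C:6]2=[N:4][O:1][C@H:3]([CH2:8]2)Cc2cc(c(cc2)OCc2nc(C)c(nc2C)C)OC)cc1`. On the left I see two molecules. The substrate has a terminal alkene. C3 is double-bonded to C8, and C8 is the methylene end. C3 carries the methylene group that links it to the ring with the methoxy group. The fluorophenyl nitrile oxide has the chain C6, N4, O1, and C6 is bonded to the fluorophenyl ring. N4 carries a formal positive charge and O1 a formal negative charge. On the right I see one molecule with a new five-membered ring. C8-C6 forms. C3-O1 forms. In the product, C8-C3 is a single bond, C6-N4 a double bond and N4-O1 a single bond. As drawn, the step is a cycloaddition of a nitrile oxide to a terminal alkene.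

I hold back every number and take up a blind forecast. The forecaster was given the drawings, the changing bonds, the method and what was asked, but no number. The forecaster judged the alkene essentially unactivated. It reasoned that the substituent on C3 would act only as a weak alkyl donor. The forecaster expected the aryl ring and the pyrazine unit to have small electronic effects, since both were remote from the reacting atoms. It judged the para fluorine a small perturbation too. The forecaster reasoned that the main cost would be bending the linear dipole and distorting the alkene. Early orbital overlap should repay part of that cost. The forecaster assumed that the large substrate could gain some dispersion contact with the fluorophenyl ring at the saddle point. That contact should pull the barrier down a little. The forecaster reasoned that C8-C6 should be the tighter contact, since it joined the terminal carbon to the carbon end of the dipole. The forecaster reasoned that C3-O1 should be the longer contact, since C3 carried the substituent and oxygen was thought to bond at longer range.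

Now I commit to the calculation. The energies and geometries were produced by OrbMol v2, a neural network potential. The potential aims to copy ωB97M-V with def2-TZVPD. Energies and geometries both carry a correction from a small network taught on related steps at the potential's target DFT level. The zero is the isolated molecules, with gas-phase electronic energy.

I take the height of the step. The computation returns a barrier of 5.3 kcal/mol. The blind forecast of 11.0 kcal/mol for the barrier was 5.7 kcal/mol too high. The barrier is that of one starting conformer.

Next I fix the product side. For the whole step I write down a reaction energy of -56.3 kcal/mol between the separate, relaxed molecules of the two sides. The product geometry is my yardstick for the new bonds. It has a C8-C6 length of 1.50 Å at the path's product end and C3-O1 measuring 1.45 Å at the product end.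

Now I look at the transition state. Wiberg bond orders and charges come from GFN2-xTB. The new bonds show C8-C6 with a bond order of 0.27 at the saddle and C3-O1 with a bond order of 0.19. I also read C8-C3 with a bond order of 1.68, C6-N4 with a bond order of 2.07 and N4-O1 with a bond order of 1.36.

Next, the charge on each reactant. The substrate has given up electron density at the saddle point, and the fluorophenyl nitrile oxide has taken up electron density at the saddle point.

Then the lengths. The computed structure has C8-C6 measuring 2.15 Å in the transition structure. The guess of 2.23 Å for C8-C6 proved 0.08 Å too long.

I move to the carbon-oxygen bond. The same structure has C3-O1 measuring 2.31 Å at the saddle. The forecast of 2.42 Å for C3-O1 turned out 0.11 Å too long.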